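Given `c1cc(C)ccc1/[CH:7]=[CH:5]/[C:4](c1c(OC)ccc2c1oc(=O)cc2)=O.C(CO)[S-:3]>>[C@@H:7]([S:3]CCO)(/[CH:5]=[C:4](\c1c2oc(=O)ccc2ccc1OC)[O-])c1ccc(cc1)C`, the forecaster thought of a soft sulfur anion attacking C7. The reaction is a conjugate addition of a thiolate to an unsaturated carbonyl compound. In the reactants S3 bears the negative charge, C7 is double-bonded to C5, and C4 carries the carbonyl oxygen. In the product C7-S3 is a new bond, C5-C7 is a single bond and C4-C5 is a double bond, with the negative charge on the oxygen, now singly bonded to C4.

The forecaster was given the structures, the changing bonds, the method and what was asked, but no number. The forecaster reasoned that a naked thiolate in the gas phase would be a strong nucleophile. It reasoned that contacts in the reactants would also stabilise the anion, among them one from its own hydroxyl group to sulfur. The forecaster expected the barrier to reflect partial loss of these contacts and lost conjugation between the double bond and the tolyl ring. The forecaster thought the methyl and aryl groups would make C7 somewhat less electrophilic. It argued that a twisted ring at the ketone would leave the enone free to accept charge. The forecaster reasoned that the coumarin unit could stabilise the developing enolate through induction. A hydroxyl group shifting toward the carbonyl oxygen might ease the transition state. The forecaster assumed the step would not be strongly exothermic, and it expected a transition state neither very early nor very late. The forecaster pictured a long contact between C7 and S3 in the transition structure.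

For the energies that come next, barriers count from the partners' complex, as gas-phase electronic energy. Both geometries and energies were taken from a neural network potential named OrbMol v2. The potential imitates ωB97M-V/def2-TZVPD. Energies and geometries both include a correction from a small network taught on like steps at the potential's target DFT level. For the attack of S3 on C7, the calculation finds an 8.0 kcal/mol barrier. The blind guess of 10.0 kcal/mol for the barrier lies 2.0 kcal/mol over the calculated value. Next comes a 4.8 kcal/mol reaction energy between the minima at either end. The barrier counts from a single conformer and arrangement of the partners, and a lower one is not ruled out.

Now the bonds: the charges and the Wiberg bond orders are from GFN2-xTB. The saddle point shows a bond order of 0.35 for C7-S3 at the transition state, a bond order of 1.46 for C5-C7 and a bond order of 1.23 for C4-C5. The hydroxyethanethiolate has given up electron density at the transition state, and the substrate has taken up electron density at the saddle point. The new bond in the product has C7-S3 at 1.94 Å at the product end of the path. The optimised saddle point has a C7-S3 separation of 2.44 Å. The forecast of 2.40 Å for C7-S3 is 0.04 Å shorter than the calculated value. The saddle point lies below the separated partners.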